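`C1CC[CH:8]=[N+:4]([O-:1])C1.CCOC[C:7]#[CH:3]`

Start with what you can read off the drawing, atom by atom. C8 carries one hydrogen and a ring carbon, and a double bond joins it to N4. N4 bears the formal positive charge and holds O1, which bears the negative one. The nitrogen sits in a six-membered ring. What about the other partner? C3 is the terminal alkyne carbon with its one hydrogen, and C7 carries the ethoxymethyl group.

Here is the step as drawn: `C1CC[CH:8]=[N+:4]([O-:1])C1.CCOC[C:7]#[CH:3]>>CCOC[C:7]1=[CH:3][C@H:8]2CCCC[N:4]2[O:1]1`. Which bonds must change? C8-C3 forms, O1-C7 forms, C3-C7 drops to a double bond, and C8-N4 drops to a single bond. The step drawn here, read from left to right, is a 1,3-dipolar cycloaddition of a nitrone to an alkyne.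

How high should the climb be? The forecaster reasoned that the ethoxymethyl group would do little electronically. It reasoned that the alkyne would be a poor partner. It also argued that two pi systems would have to distort. The forecaster expected a barrier above that of activated alkenes. And the overall energy? The forecaster reasoned that two pi bonds would become two sigma bonds. It expected a strongly exothermic step, with the neighbouring oxygen stabilising the pi bond left in the ring.

Now you can check all this. From here on, the level is ωB97M-V/def2-TZVP//B3LYP-D3(BJ)/def2-SVP in the gas phase, the energies are given in electronic energy and a barrier is counted from the separated molecules, unless something else is named. The calculation finds a barrier of 14.5 kcal/mol in electronic energy above the separated molecules at ωB97M-V/def2-TZVP//B3LYP-D3(BJ)/def2-SVP in the gas phase. The blind forecast of 16.0 kcal/mol for the barrier in electronic energy above the separated molecules at ωB97M-V/def2-TZVP//B3LYP-D3(BJ)/def2-SVP in the gas phase lies 1.5 kcal/mol over the calculated value and counts as a hit.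

But which energy do you mean by the barrier? Take the kinds one at a time. Next on the way comes a barrier of 15.4 kcal/mol in electronic energy with zero-point energy above the separated molecules at ωB97M-V/def2-TZVP//B3LYP-D3(BJ)/def2-SVP in the gas phase. The enthalpy of activation is the enthalpy difference between the transition state and the separated reactants, so it includes zero-point and thermal energy. For this kind, you get a barrier of 15.0 kcal/mol in enthalpy above the separated molecules at ωB97M-V/def2-TZVP//B3LYP-D3(BJ)/def2-SVP in the gas phase. Free energy brings a barrier of 27.7 kcal/mol in free energy (harmonic, 1 atm) above the separated molecules at ωB97M-V/def2-TZVP//B3LYP-D3(BJ)/def2-SVP in the gas phase. Treat the low modes after Grimme and you have a barrier of 28.8 kcal/mol in free energy (low modes after Grimme, 1 atm) above the separated molecules at ωB97M-V/def2-TZVP//B3LYP-D3(BJ)/def2-SVP in the gas phase. Change the standard state and the harmonic treatment shows a barrier of 25.8 kcal/mol in free energy (harmonic, 1 M) above the separated molecules at ωB97M-V/def2-TZVP//B3LYP-D3(BJ)/def2-SVP in the gas phase. The low-mode treatment then shows a barrier of 26.9 kcal/mol in free energy (low modes after Grimme, 1 M) above the separated molecules at ωB97M-V/def2-TZVP//B3LYP-D3(BJ)/def2-SVP in the gas phase.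

Now keep the geometries and change the method. On the geometries optimised at B3LYP-D3(BJ)/def2-SVP, the saddle point's and those of the minima on both sides, the barrier in electronic energy above the separated molecules in the gas phase comes to 9.1 kcal/mol at B3LYP-D3(BJ)/def2-SVP, 16.2 kcal/mol at M06-2X/def2-TZVP, 11.8 kcal/mol at ωB97X-D/def2-SVP and 14.5 kcal/mol at ωB97M-V/def2-TZVP. Look at the shifts in turn. From B3LYP-D3(BJ)/def2-SVP to ωB97X-D/def2-SVP//B3LYP-D3(BJ)/def2-SVP the barrier, counted from the separated molecules, rises by 2.7 kcal/mol; both barriers are in electronic energy in the gas phase. Then, from B3LYP-D3(BJ)/def2-SVP to M06-2X/def2-TZVP//B3LYP-D3(BJ)/def2-SVP the barrier, counted from the separated molecules, rises by 7.1 kcal/mol; both barriers are in electronic energy in the gas phase.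

What does a surrounding continuum do? Going from the gas phase to a conductor-like polarizable continuum model of toluene at B3LYP-D3(BJ)/def2-SVP, in electronic energy, raises the barrier, counted from the separated molecules, by 2.3 kcal/mol, and going from the gas phase to the SMD (solvation model based on density) continuum model of toluene at B3LYP-D3(BJ)/def2-SVP, in electronic energy, raises the barrier, counted from the separated molecules, by 2.2 kcal/mol. For the second medium, going from the gas phase to a conductor-like polarizable continuum model of acetonitrile at B3LYP-D3(BJ)/def2-SVP, in electronic energy, raises the barrier, counted from the separated molecules, by 4.2 kcal/mol, and going from the gas phase to the SMD (solvation model based on density) continuum model of acetonitrile at B3LYP-D3(BJ)/def2-SVP, in electronic energy, raises the barrier, counted from the separated molecules, by 3.4 kcal/mol.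

Where does the step lead? The blind forecast of -37.0 kcal/mol for the reaction energy in electronic energy between the separate, relaxed molecules of the two sides at ωB97M-V/def2-TZVP//B3LYP-D3(BJ)/def2-SVP in the gas phase lies 12.0 kcal/mol over the calculated value. The step ends with a -49.0 kcal/mol reaction energy in electronic energy between the separate, relaxed molecules of the two sides at ωB97M-V/def2-TZVP//B3LYP-D3(BJ)/def2-SVP in the gas phase. Next stands a -45.1 kcal/mol reaction energy in electronic energy between the minima at the two ends of the path at B3LYP-D3(BJ)/def2-SVP in the gas phase. The path also shows a -46.9 kcal/mol reaction energy in electronic energy between the minima at the two ends of the path at ωB97M-V/def2-TZVP//B3LYP-D3(BJ)/def2-SVP in the gas phase.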